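`C[Si:1](C)(C)[N:6]1C[C@H](C(F)F)[C:2]1=[O:4]`

A: The trimethylsilyl group sits on N6, and the carbonyl oxygen O4 sits on C2, the neighbour of N6. The ring holds four atoms. A difluoromethyl group stands on the ring carbon beside C2. The step as drawn is `C[Si:1](C)(C)[N:6]1C[C@H](C(F)F)[C:2]1=[O:4]>>C[Si:1](C)(C)[O:4][C:2]1=[N:6]C[C@@H]1C(F)F`.

B: What kind of step is that?

A: As drawn, from left to right, this step is a 1,3-shift of a silyl group from nitrogen to oxygen.

B: And the bonds?

A: Si1-O4 forms and Si1-N6 breaks. N6-C2 rises to a double bond, and C2-O4 drops to a single bond.

B: What height would one expect from the structures alone?

A: The forecaster reasoned that a silicon shift of this kind should be undemanding in itself, but that N6 would have to give up its conjugation with the carbonyl. The forecaster argued that the small ring would also be taxed at the transition state.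

B: And the balance between the two sides?

A: The forecaster reasoned that silicon would bond to oxygen more strongly than to nitrogen, which should favour the product. A carbon-nitrogen double bond inside so small a ring and the lost amide stabilization were expected to outweigh that preference. The forecaster concluded that the isomerization would be uphill.

B: Then to the calculation. On what footing?

A: For the convention, the level is ωB97M-V/def2-TZVP//B3LYP-D3(BJ)/def2-SVP in the gas phase and the energies are given in electronic energy, unless something else is named; a barrier is counted from the reactant at its lowest located minimum. The saddle point stands at a 36.1 kcal/mol barrier in electronic energy above the reactant at its lowest located minimum at ωB97M-V/def2-TZVP//B3LYP-D3(BJ)/def2-SVP in the gas phase. The blind forecast of 28.0 kcal/mol for the barrier in electronic energy above the reactant at its lowest located minimum at ωB97M-V/def2-TZVP//B3LYP-D3(BJ)/def2-SVP in the gas phase was 8.1 kcal/mol too low.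

B: What do the other kinds of energy give?

A: Next comes a 35.6 kcal/mol barrier in electronic energy with zero-point energy above the reactant at its lowest located minimum at ωB97M-V/def2-TZVP//B3LYP-D3(BJ)/def2-SVP in the gas phase. Then the calculation has a 35.2 kcal/mol barrier in enthalpy above the reactant at its lowest located minimum at ωB97M-V/def2-TZVP//B3LYP-D3(BJ)/def2-SVP in the gas phase. Beyond that stands a 37.1 kcal/mol barrier in free energy (harmonic, 1 atm) above the reactant at its lowest located minimum at ωB97M-V/def2-TZVP//B3LYP-D3(BJ)/def2-SVP in the gas phase.

B: And the soft vibrations?

A: The treatment after Grimme gives each vibration an entropy between that of a harmonic oscillator and that of a free rotor, the closer to the rotor the softer the vibration, while zero-point energy and enthalpy stay harmonic. It brings a 36.5 kcal/mol barrier in free energy (low modes after Grimme, 1 atm) above the reactant at its lowest located minimum at ωB97M-V/def2-TZVP//B3LYP-D3(BJ)/def2-SVP in the gas phase.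

B: The standard state?

A: That enters with a 37.1 kcal/mol barrier in free energy (harmonic, 1 M) above the reactant at its lowest located minimum at ωB97M-V/def2-TZVP//B3LYP-D3(BJ)/def2-SVP in the gas phase. Its partner is a 36.5 kcal/mol barrier in free energy (low modes after Grimme, 1 M) above the reactant at its lowest located minimum at ωB97M-V/def2-TZVP//B3LYP-D3(BJ)/def2-SVP in the gas phase.

B: Is the lowest minimum the sole place to count from?

A: The minimum at the reactant end of the path is a starting point of its own. From there the calculation has a 36.1 kcal/mol barrier in electronic energy above the minimum at the reactant end of the path at ωB97M-V/def2-TZVP//B3LYP-D3(BJ)/def2-SVP in the gas phase.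

B: Where does the step lead?

A: The two sides show an 8.5 kcal/mol reaction energy in electronic energy between the separate, relaxed molecules of the two sides at ωB97M-V/def2-TZVP//B3LYP-D3(BJ)/def2-SVP in the gas phase. The blind forecast of 8.0 kcal/mol for the reaction energy in electronic energy between the separate, relaxed molecules of the two sides at ωB97M-V/def2-TZVP//B3LYP-D3(BJ)/def2-SVP in the gas phase was 0.5 kcal/mol too low, which counts as a hit. The path's ends show an 8.5 kcal/mol reaction energy in electronic energy between the minima at the two ends of the path at ωB97M-V/def2-TZVP//B3LYP-D3(BJ)/def2-SVP in the gas phase. They also show a 12.7 kcal/mol reaction energy in electronic energy between the minima at the two ends of the path at B3LYP-D3(BJ)/def2-SVP in the gas phase.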